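`CC[B:6](CC)[C@@H:7]1[CH:3]=[CH:1][C:8](C#N)=[CH:2]1`

Boron B6 carries two ethyl groups and, in the reactant, is bonded to C7, a ring carbon that holds one hydrogen and has C3 and C2 as its ring neighbours. C3 is double-bonded to C1, and C2 is double-bonded to C8, the ring carbon that bears the cyano group. The five ring carbons are thus C7, C3, C1, C8 and C2, and the cyano group stays on C8 on both sides of the step as drawn: `CC[B:6](CC)[C@@H:7]1[CH:3]=[CH:1][C:8](C#N)=[CH:2]1>>CC[B:6](CC)[C@H:3]1[CH:7]=[CH:2][C:8](C#N)=[CH:1]1`. Reading across, B6-C3 forms and B6-C7 breaks. C7-C2 and C1-C8 rise to double bonds, while C3-C1 and C8-C2 drop to single bonds.

The step drawn here, read from left to right, is a [1,5]-sigmatropic shift of a boryl group around a cyclopentadiene ring. The two sides of this step are mirror images of one molecule, which a drawing without stereo marks does not show: the step is degenerate.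

From the structures one would expect the empty orbital on boron to make the passage easy. The forecaster thought the ring would take up the developing electron pair as the B6-C7 bond stretches. The forecaster pictured boron bridging C7 and C3 at the transition state. The forecaster argued that the cyano group should lower the barrier against a bare ring because the ring carbons would carry partial negative charge at the transition state. The forecaster judged the product to be the mirror-image twin of the reactant, and it concluded that the step should be thermoneutral.

What follows is electronic energy at ωB97M-V/def2-TZVP on geometries from B3LYP-D3(BJ)/def2-SVP in the gas phase, with each barrier counted from the reactant at its lowest located minimum, wherever nothing else is named. The calculation gives the step a 3.6 kcal/mol barrier above the reactant at its lowest located minimum, in electronic energy at ωB97M-V/def2-TZVP//B3LYP-D3(BJ)/def2-SVP in the gas phase. The blind forecast of 13.0 kcal/mol for the barrier in electronic energy above the reactant at its lowest located minimum at ωB97M-V/def2-TZVP//B3LYP-D3(BJ)/def2-SVP in the gas phase turned out 9.4 kcal/mol too high.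

The same saddle point can be examined with other functionals and basis sets. Across these, the barrier in electronic energy above the reactant at its lowest located minimum in the gas phase, always with the saddle point and the minima on both sides as optimised at B3LYP-D3(BJ)/def2-SVP, comes to 4.3 kcal/mol at B3LYP-D3(BJ)/def2-SVP, 4.4 kcal/mol at B3LYP-D3(BJ)/6-31G(d), 5.1 kcal/mol at B3LYP-D3(BJ)/def2-TZVP, 2.2 kcal/mol at PBE0-D3(BJ)/def2-TZVP and 3.6 kcal/mol at ωB97M-V/def2-TZVP. The shifts are best read one at a time. For a change of basis set alone, with B3LYP-D3(BJ)/def2-SVP as the reference, B3LYP-D3(BJ)/6-31G(d)//B3LYP-D3(BJ)/def2-SVP moves the barrier, counted from the reactant at its lowest located minimum, by no more than 0.1 kcal/mol, in electronic energy in the gas phase: the two values count as about the same. In a further change of basis set alone, with B3LYP-D3(BJ)/def2-SVP as the reference, B3LYP-D3(BJ)/def2-TZVP//B3LYP-D3(BJ)/def2-SVP moves the barrier, counted from the reactant at its lowest located minimum, by no more than 0.8 kcal/mol, in electronic energy in the gas phase: the two values count as about the same. When the functional changes too, with B3LYP-D3(BJ)/def2-SVP as the reference, PBE0-D3(BJ)/def2-TZVP//B3LYP-D3(BJ)/def2-SVP gives a barrier, counted from the reactant at its lowest located minimum, that is 2.1 kcal/mol lower, in electronic energy in the gas phase.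

The path ends with a reaction energy of 0.4 kcal/mol between the minima at the two ends of the path, in electronic energy at ωB97M-V/def2-TZVP//B3LYP-D3(BJ)/def2-SVP in the gas phase. It also carries a reaction energy of 0.4 kcal/mol between the minima at the two ends of the path, in electronic energy at B3LYP-D3(BJ)/def2-SVP in the gas phase. The step shows a reaction energy of 0.0 kcal/mol between the reactant and the product, each at its lowest located minimum, in electronic energy at ωB97M-V/def2-TZVP//B3LYP-D3(BJ)/def2-SVP in the gas phase. The blind forecast of 0.0 kcal/mol for the reaction energy in electronic energy between the reactant and the product, each at its lowest located minimum at ωB97M-V/def2-TZVP//B3LYP-D3(BJ)/def2-SVP in the gas phase turned out exactly right, which counts as a hit.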